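Question: for the loss of dinitrogen from `CCO[C@@H:4](C)[C:2](=O)[CH:7]=[N+:5]=[N-:6]` to give `CCO[C@@H](C)C=C=O` and `N#N`, how high is the barrier, how long are the changing carbon-carbon bonds at the saddle point, and where on the path does the saddle point lie?

The forecaster thought at once of a diazoketone that gives up its nitrogen pair while a neighbouring group shifts. The forecaster pictured the departure of dinitrogen from C7 and the move of C4 from C2 to C7 as coupled events of the same step. The forecaster reasoned that the migrating carbon would take on some positive character during the shift. It reasoned that the ethoxy oxygen on C4 should help by donating toward that carbon, and that a carbon with two carbon neighbours should migrate with greater ease than a methyl group would. Against this, the forecaster argued that parting with the bond to nitrogen and with a carbon-carbon bond should cost energy. The freeing of dinitrogen was expected to help the free energy only slightly. From this weighing the forecaster settled on what it expected for the barrier.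

For the geometry, the forecaster expected the bond from C4 to C2 to be stretched only somewhat beyond its resting length. The forecaster pictured a bridged arrangement of three centres in which C4 would still belong mainly to C2, and the new contact from C4 to C7 should then still be long. The forecaster concluded that the saddle point should be early, since the migrating bond was thought to have scarcely moved and the new bond was expected to stand well short of its final length.

Now the calculation, beginning with the drawn structures. In the labelled reaction `CCO[C@@H:4](C)[C:2](=O)[CH:7]=[N+:5]=[N-:6]>>CCO[C@@H:4](C)[CH:7]=[C:2]=O.[N:5]#[N:6]`, C4-C7 forms, while C4-C2 breaks and C7-N5 breaks. The saddle point is a genuine one, with a single imaginary frequency of 354i cm-1. The old carbon-carbon bond starts from a C4-C2 distance of 1.54 Å at the reactant end of the path, and the optimised saddle point has a C4-C2 distance of 1.65 Å at the transition state. The forecast of 1.65 Å for C4-C2 came out exactly right, which counts as a hit. The new bond ends at a C4-C7 distance of 1.52 Å at the product end of the path, and on the way there the saddle point shows a C4-C7 distance of 2.27 Å at the transition state. On this second length, the forecast of 2.10 Å for C4-C7 came out 0.17 Å too short. The bond to nitrogen goes from a C7-N5 distance of 1.31 Å at the reactant end of the path to a C7-N5 distance of 2.06 Å at the transition state.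

How far has each bond come? A convention is needed here: by bond order is meant the Wiberg bond order in the IAO basis, by charge the IAO charge, at B3LYP-D3(BJ)/def2-SVP. Bond by bond, C7-N5 has covered 79% of the way to its product bond order at the transition state, and C4-C2 has covered 24% of the way to its product bond order. For the new bond, C4-C7 has covered 15% of the way to its product bond order. Over all of them, the three forming and breaking bonds have made 39% of their change in bond order on average. As to the place of the saddle point on the path, the blind forecast that the transition state would be early holds: the transition state is early.

The height remains. For the energies, the level is ωB97M-V/def2-TZVP//B3LYP-D3(BJ)/def2-SVP in the gas phase and the energies are given in free energy (low modes after Grimme, 1 atm), unless something else is named; a barrier is counted from the minimum at the reactant end of the path. The products lie at a reaction energy of -40.2 kcal/mol in free energy (low modes after Grimme, 1 atm) between the minima at the two ends of the path at ωB97M-V/def2-TZVP//B3LYP-D3(BJ)/def2-SVP in the gas phase. The climb to the saddle point comes out as a barrier of 32.5 kcal/mol in free energy (low modes after Grimme, 1 atm) above the minimum at the reactant end of the path at ωB97M-V/def2-TZVP//B3LYP-D3(BJ)/def2-SVP in the gas phase. The blind forecast of 23.0 kcal/mol for the barrier in free energy (low modes after Grimme, 1 atm) above the minimum at the reactant end of the path at ωB97M-V/def2-TZVP//B3LYP-D3(BJ)/def2-SVP in the gas phase came out 9.5 kcal/mol too low.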